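How high is the barrier when this ring gives up two of its hydrogens as dihydrogen?

Start with the groups in the drawing, `CN1[CH2:3][CH:9]=[C:4](C[Si](C)(C)C)[CH2:1]1>>Cn1[cH:3][cH:9][c:4](C[Si](C)(C)C)[cH:1]1.[H][H]`: the ring nitrogen carries a methyl group, and the two carbons that lose hydrogen, C3 and C1, are both bonded to that nitrogen.

The step drawn here, read from left to right, is a loss of dihydrogen from a five-membered ring (a 1,4-elimination across the ring).

The reactant, `CN1[CH2:3][CH:9]=[C:4](C[Si](C)(C)C)[CH2:1]1`, has a ring of five atoms, one nitrogen and four carbons. C3 and C1 are its two methylene carbons: C3 bears H3 and one further hydrogen, and C1 bears H1 and one further hydrogen. C3 is bonded to C9, which bears one hydrogen. C1 is bonded to C4, which bears the trimethylsilylmethyl group, a methylene link from the ring to a silicon atom with three methyl groups. C9 and C4 share the one double bond of the ring. The two carbons that lose hydrogen therefore differ in their neighbours: C1 stands beside the substituted ring carbon, and C3 stands beside the ring carbon that bears hydrogen.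

Now the bonds that change. The H3-C3 bond breaks, the C1-H1 bond breaks, and the new bond H3-H1 forms, which gives `[H][H]`. In the ring, C3-C9 rises to a double bond, C4-C1 rises to a double bond, and C9-C4 drops to a single bond. The ring product, `Cn1[cH:3][cH:9][c:4](C[Si](C)(C)C)[cH:1]1`, is a pyrrole in which C3 and C1 each bear one hydrogen, and the methyl group and the trimethylsilylmethyl group stay where they were drawn.

Barriers from the reactant at its lowest located minimum, in electronic energy, in the gas phase, on geometries optimised at B3LYP-D3(BJ)/def2-SVP.

At B3LYP-D3(BJ)/def2-SVP this step's barrier is 45.5 kcal/mol, at B3LYP-D3(BJ)/def2-TZVP 46.1 kcal/mol: a move by +0.6 kcal/mol.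

Over 149 steps of the class, computed alike, that change has a median of +0.9 kcal/mol; its middle eight tenths run from +0.3 kcal/mol to +1.7 kcal/mol: this step lies inside that span.

In eight of ten or more of these steps the class's median, added to the barrier at B3LYP-D3(BJ)/def2-SVP, gave the barrier at B3LYP-D3(BJ)/def2-TZVP to within 0.8 kcal/mol: on a next step of the class computed alike allow for that much.

Tried on this step: 46.4 kcal/mol expected, 46.1 kcal/mol found at B3LYP-D3(BJ)/def2-TZVP: off by 0.3 kcal/mol, inside the allowance.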